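`FC(F)/[CH:4]=[CH:5]/[CH:2]=[CH:9]/CCCC[CH:6]=[CH2:7]`

Nothing here is taken on trust, so start with what is drawn. A difluoromethyl group sits on C4. C4-C5 and C2-C9 are drawn double, with C2-C5 single between them, and C5 and C2 carry hydrogen alone. C9 bears a chain of four methylene groups that ends at C6, and C6 is doubly bonded to C7, a methylene end. The reaction as drawn is `FC(F)/[CH:4]=[CH:5]/[CH:2]=[CH:9]/CCCC[CH:6]=[CH2:7]>>FC(F)[C@@H:4]1[CH2:7][C@H:6]2CCCC[C@@H:9]2[CH:2]=[CH:5]1`. As drawn, from left to right, this step is an intramolecular Diels-Alder reaction.

Which bonds must change? C9-C6 and C4-C7 form. C2-C5 rises to a double bond, while C9-C2, C5-C4 and C6-C7 each drop to a single bond. The drawn product holds two fused six-membered rings. The ring fusion at the saddle point is trans.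

The forecaster expected little polar help, and it reasoned that the barrier would come mainly from bending the two pi systems toward each other and folding the tether. Both new bonds should form in a single passage, with no intermediate expected. The forecaster reasoned that C4-C7 would form ahead of C9-C6, since both carbons of C9-C6 carried the tether. The transition state should lie roughly midway between reactant and product.

Now for the test of all that: barriers are counted from the minimum at the reactant end of the path; unless something else is named they are given in electronic energy, in the gas phase, at B3LYP-D3(BJ)/def2-SVP. The charges are IAO charges and the bond orders are of Wiberg's kind, in the IAO basis.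

How far apart do C9-C6 and C4-C7 stand at the first point to check? At 2% of the stretch of the path in which the bonds change the electronic energy at B3LYP-D3(BJ)/def2-SVP in the gas phase is 7.6 kcal/mol above the minimum at the reactant end of the path, with C9-C6 at 2.72 Å (bond order 0.06), C4-C7 at 2.69 Å (0.06).

And how high is the top of the climb? The climb comes out as a 15.3 kcal/mol barrier in electronic energy above the minimum at the reactant end of the path at B3LYP-D3(BJ)/def2-SVP in the gas phase. Beside it stands a 20.5 kcal/mol barrier in electronic energy above the minimum at the reactant end of the path at ωB97M-V/def2-TZVP//B3LYP-D3(BJ)/def2-SVP in the gas phase. On the height, the blind forecast of 23.0 kcal/mol for the barrier in electronic energy above the minimum at the reactant end of the path at B3LYP-D3(BJ)/def2-SVP in the gas phase came out 7.7 kcal/mol too high.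

Where does the transition state lie? The transition state comes at 43% of the stretch of the path in which the bonds change. The blind forecast that the transition state would be central does not hold: judged by how far the bond changes have come, the transition state is early.

Do the two new bonds change together or one after the other? C4-C7 reaches half of its change at 52% of the stretch of the path in which the bonds change, and C9-C6 reaches half of its change at 55% of that stretch. C4-C7 and C9-C6 are about equally far along at the transition state. The blind forecast that C4-C7 would change before C9-C6 along the path stays open: the calculation does not settle it. The forecast that the path would run in one stage holds: along the path the bonds change in one stage.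

And what of C9-C6 and C4-C7 at the last point of the stretch? At 100% of the stretch of the path in which the bonds change the electronic energy at B3LYP-D3(BJ)/def2-SVP in the gas phase is 31.2 kcal/mol below the minimum at the reactant end of the path, with C9-C6 at 1.70 Å (bond order 0.92), C4-C7 at 1.65 Å (0.95).

The point at 100% of that stretch is not the path's end: its energy stands 15.2 kcal/mol above the minimum at the product end of the path. The calculation gives a reaction energy in electronic energy between the minima at the two ends of the path at B3LYP-D3(BJ)/def2-SVP in the gas phase that comes to -46.4 kcal/mol.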